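`C=CC[N:6]=[N+:1]=[N-:3].COCC[C:9]#[CH:5]>>C=CC[n:6]1[n:1][n:3][c:9](CCOC)[cH:5]1`

`C=CC[N:6]=[N+:1]=[N-:3].COC(=O)OC[C:9]#[CH:5]>>C=CC[n:6]1[n:1][n:3][c:9](COC(=O)OC)[cH:5]1`

Taken from left to right as drawn, the one reaction is a 1,3-dipolar cycloaddition of an azide to an alkyne and so is the other.

Both the methoxymethyl member and the methoxycarbonyloxy member begin from the same azide, which has an allyl group on N6 and the nitrogen chain N6, N1, N3. The partner on the left-hand side of each reaction is a terminal alkyne, with hydrogen on C5 and the substituent on C9. Two separate molecules thus stand on the left-hand side, and one stands on the right-hand side: a triazole whose five-membered ring consists of N6, N1, N3, C9 and C5. Two bonds form, N6-C5 and N3-C9, each joining a nitrogen of the azide to a carbon of the alkyne. The triple bond C5-C9 of the left-hand side appears on the right-hand side as a ring bond, and N1-N3 also lies in the ring; as drawn, no bonded pair of atoms is parted.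

The two members differ in one group. In each, C9 carries a methylene carbon, and this carbon carries the changed group: a methoxymethyl group, attached through carbon, in the methoxymethyl member, and a methoxycarbonyloxy group, attached through oxygen, in the methoxycarbonyloxy member. On both sides of each reaction, that one methylene carbon separates the group from C9.

What is compared throughout is the electronic reaction energy in the gas phase; either member's reaction energy is a difference between the separate, relaxed molecules of the two sides: right-hand side less left-hand side; lower means further towards the negative; at 1.0 kcal/mol or less apart, two reaction energies are too close to call; structures are not part of the comparison: reactants and products are those optimised at B3LYP-D3(BJ)/def2-SVP for both levels.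

At B3LYP/def2-SVP, -70.1 kcal/mol is computed as the reaction energy of the methoxymethyl member, -73.9 kcal/mol as that of the methoxycarbonyloxy member: a difference of 3.8 kcal/mol, and the methoxycarbonyloxy member lies lower.

Taken at B3LYP-D3(BJ)/def2-SVP, the reaction energy is -76.7 kcal/mol in the methoxymethyl member's case and -79.7 kcal/mol in the methoxycarbonyloxy member's; the methoxycarbonyloxy member's reaction energy is the lower of the two, by 3.0 kcal/mol.

Run the methoxycarbonyloxy member's reaction forwards and the methoxymethyl member's backwards, on paper: the energy of that exchange is the methoxycarbonyloxy member's reaction energy less the methoxymethyl member's.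

The step from B3LYP/def2-SVP to B3LYP-D3(BJ)/def2-SVP changes the reaction energy of the methoxymethyl member by -6.6 kcal/mol and that of the methoxycarbonyloxy member by -5.8 kcal/mol; the difference reads -3.8 kcal/mol at B3LYP/def2-SVP and -3.0 kcal/mol at B3LYP-D3(BJ)/def2-SVP and so changes by 0.8 kcal/mol.

Within the class (420 counted pairs from 327 reactions), this change of level shifts a reaction energy by 6.4 kcal/mol and the difference within a pair by 0.5 kcal/mol, median sizes; in eight pairs out of ten the difference changes by at most 1.0 kcal/mol; a lower member is named at B3LYP/def2-SVP in 267 pairs; at B3LYP-D3(BJ)/def2-SVP that member stays lower in 229, gives way in 3, and the call is too close in 35; this pair is part of that count.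

Given a further pair from this class, carry the difference at B3LYP/def2-SVP over unchanged; eight times out of ten the difference at B3LYP-D3(BJ)/def2-SVP lies within 1.0 kcal/mol of that; of the 267 ranked pairs the ranking survives in 229; the 0.5 kcal/mol of a difference compares with 6.4 kcal/mol for a reaction energy on its own: at least double; what is measured is the change of level, not the error of either level.

The rule, applied to this pair, misses by 0.8 kcal/mol, within the 1.0 kcal/mol allowed; the methoxycarbonyloxy member stays the lower member, at B3LYP/def2-SVP and at B3LYP-D3(BJ)/def2-SVP.

How often such an estimate holds was counted on some computed cases of the class; for further cases it may hold less often.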